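Only the structures were open to the forecaster: `CC(C)[C:1]#[N+:7][O-:8].CC[C:5]#[CH:4]>>CC[c:5]1[c:1](C(C)C)[n:7][o:8][cH:4]1`. It also knew which bonds change, along with the level of theory and the medium. Hidden from it were every energy, every length at the transition state, every bond order and every charge.

The step drawn here, read from left to right, is a 1,3-dipolar cycloaddition of a nitrile oxide to an alkyne. Partner A is `CC(C)[C:1]#[N+:7][O-:8]`, which bears C1, N7 and O8, and partner B is `[CH:4]#[C:5]CC`, which bears C4 and C5. In partner A, C1 carries the isopropyl group and is triple-bonded to N7, which bears a formal positive charge, and O8 bears the formal negative charge. In partner B, C5 carries the ethyl group and is triple-bonded to C4, which bears one hydrogen. Two bonds form, C1-C5 and O8-C4. The product `CC[c:5]1[cH:4][o:8][n:7][c:1]1C(C)C` holds a ring of five atoms: C1, N7, O8, C4 and C5.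

The forecaster reasoned that partner B bore only a small alkyl substituent and no activating group. It reasoned that frontier orbitals would give no strong help with the barrier. The forecaster judged that the isopropyl group on C1 and the ethyl group on C5 would add to the barrier at the forming C1-C5 bond. The forecaster expected the gain from closing the ring to be felt only late in the step. It inferred one figure for the barrier from these points, counted from the complex of the two partners. The forecaster thought that O8 would be a poor partner until late. O8-C4 was expected to remain the longer of the two forming bonds at the transition state. The forecaster argued that a strongly exothermic ring closure should place the transition state early, with both forming bonds still long.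

Now to the calculated path. The path runs in one stage, and its saddle point has a single imaginary frequency of 419i cm-1. Of the stretching of the two forming bonds in the imaginary mode, C1-C5 makes up 63%, and of the stretching of the two forming bonds in the imaginary mode, O8-C4 makes up 37%.

The optimised structure has a C1-C5 distance of 2.24 Å at the transition state; the forecast of 2.20 Å for C1-C5 turned out 0.04 Å too short, which counts as a hit. At the oxygen end of the new ring, the geometry shows an O8-C4 distance of 2.30 Å. The forecast of 2.45 Å for O8-C4 turned out 0.15 Å too long, which counts as a hit. For comparison, the product end has a C1-C5 distance of 1.44 Å at the product end of the path and an O8-C4 distance of 1.34 Å.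

Distances alone leave open how far each bond has come, and the electronic structure of the saddle point speaks to that. Charges are IAO charges and bond orders are Wiberg bond orders in the IAO basis, at B3LYP-D3(BJ)/def2-SVP. The calculation assigns C1-C5 with a bond order of 0.27 at the transition state and O8-C4 with a bond order of 0.22. The bond order of C1-C5 at the transition state, 0.27, and that of O8-C4, 0.22, are about the same. At the transition state, C1-C5 and O8-C4 are about equally far along. C1-C5 has made 22% of its change in bond order at the transition state, and O8-C4 has made 18% of its change in bond order. The two forming bonds have made 20% of their change in bond order on average. As for the place of the saddle point along the path, the blind forecast that the transition state would be early holds: the transition state is early.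

The bonds already present in the two partners come next. Partner A has N7-O8 with a bond order of 1.41 at the transition state and C1-N7 with a bond order of 2.13, and partner B has C5-C4 with a bond order of 2.60.

The atoms that meet can be followed by their charges. The oxygen O8 has a charge of -0.39 e on O8 at the reactant end of the path and a charge of -0.32 e on O8 at the transition state. Its carbon partner C4 has a charge of -0.24 e on C4 at the reactant end of the path and a charge of -0.19 e on C4 at the transition state. Across the other forming bond, C1 has a charge of -0.01 e on C1 at the reactant end of the path and a charge of 0.02 e on C1 at the transition state, while C5 has a charge of -0.04 e on C5 at the reactant end of the path and a charge of -0.07 e on C5 at the transition state. Taken as whole molecules, the reacting pair shows a net charge of 0.00 e on partner A at the transition state and a net charge of 0.00 e on partner B at the transition state.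

That leaves the energy of the step. What follows is electronic energy at PBE0-D3(BJ)/def2-TZVP on geometries from B3LYP-D3(BJ)/def2-SVP in the gas phase, with each barrier counted from the complex of the two partners, wherever nothing else is named. Reaching the saddle point requires both molecules to change shape, and the electronic distortion energy of partner B at B3LYP-D3(BJ)/def2-SVP in the gas phase, 6.9 kcal/mol, is smaller than that of partner A, 17.3 kcal/mol. The 17.3 kcal/mol of electronic energy to distort partner A, the 6.9 kcal/mol of electronic energy to distort partner B and the electronic interaction energy of -12.4 kcal/mol between them add up to the barrier of 11.8 kcal/mol in electronic energy above the separated molecules at B3LYP-D3(BJ)/def2-SVP in the gas phase. Between the two ends of the path lies a -78.6 kcal/mol reaction energy between the minima at the two ends of the path, in electronic energy at PBE0-D3(BJ)/def2-TZVP//B3LYP-D3(BJ)/def2-SVP in the gas phase. The profile of the step shows a barrier of 18.0 kcal/mol above the complex of the two partners, in electronic energy at PBE0-D3(BJ)/def2-TZVP//B3LYP-D3(BJ)/def2-SVP in the gas phase. The blind forecast of 14.0 kcal/mol for the barrier in electronic energy above the complex of the two partners at PBE0-D3(BJ)/def2-TZVP//B3LYP-D3(BJ)/def2-SVP in the gas phase turned out 4.0 kcal/mol too low.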